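In the step `C/[N:3]=[N+:2](\C)[N-:1]C(=O)C(F)(F)F.C1CC1[CH:7]=[CH2:4]>>C[N:3]1[N:2](C)[N:1](C(=O)C(F)(F)F)[CH2:4][C@@H:7]1C1CC1`, which bonds between the labelled atoms are made and broken, and how high is its barrier?

As drawn, from left to right, this step is a 1,3-dipolar cycloaddition of an azimine to an alkene.

Two bonds have to be made, and no drawn bond has to be broken. N3-C7 forms between the nitrogen at one end of the azimine and the substituted carbon of the alkene. N1-C4 forms between the nitrogen at the other end of the azimine and the terminal carbon of the alkene. N3-N2 drops to a single bond, and C7-C4 drops to a single bond.

The azimine is an open chain of three nitrogens. N3 bears a methyl group and a double bond to N2. N2, the middle atom, bears the second methyl group and the formal positive charge. N1 bears the formal negative charge and a trifluoroacetyl group, attached through its carbonyl carbon, and that carbonyl carbon holds a trifluoromethyl group. The alkene is vinylcyclopropane: C7 bears one hydrogen and a cyclopropyl group, and C4 is a methylene end with two hydrogens.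

The product is a neutral saturated ring of N1, N2, N3, C4 and C7, with no formal charge left on any nitrogen. N1 now bears the trifluoroacetyl group, N2 and C4; N2 bears its methyl group, N1 and N3; N3 bears its methyl group, N2 and C7. C4 is a methylene group between N1 and C7, and C7 is a stereocentre with one hydrogen, the cyclopropyl group, N3 and C4.

Both barriers count from the separated molecules, at B3LYP-D3(BJ)/def2-SVP, with geometries and harmonic frequencies of that level, as ideal gases at 298.15 K and 1 atm each; in this class two molecules meet at the saddle point. A Gibbs free energy of activation adds to the electronic barrier the changes in zero-point energy, thermal enthalpy and, times minus the temperature, entropy. This step's barrier goes from 2.4 kcal/mol in electronic energy to 18.5 kcal/mol in free energy: by +16.1 kcal/mol. At the saddle point the two partners travel and tumble as one body; the free motion that is lost shows in the entropy term, +15.4 kcal/mol by itself. Over 198 counted steps of the class: a median correction of +15.4 kcal/mol, +14.1 kcal/mol to +16.4 kcal/mol for four in five; this step's correction lies inside that range. Adding 15.4 kcal/mol to the electronic barrier of each of these steps gave the one in free energy to within 1.3 kcal/mol in at least four cases in five: the margin to keep. Applied here the rule yields 17.8 kcal/mol, the calculation 18.5 kcal/mol; that leaves 0.7 kcal/mol, which is inside the margin. With the geometries unchanged, a better level, ωB97M-V/def2-TZVP, gives this step an electronic barrier of 10.1 kcal/mol.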